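Across `COC(OC)/[CH:1]=[S+:7]/[O-:6].FC(F)(F)[C:9]#[C:4]C(F)(F)F>>COC(OC)[C@@H:1]1[S:7][O:6][C:4](C(F)(F)F)=[C:9]1C(F)(F)F`, the bonds that have to be made are C1-C9 and O6-C4. The step drawn here, read from left to right, is a 1,3-dipolar cycloaddition of a sulfine (a thiocarbonyl oxide) to an alkyne.

The sulfine `COC(/[CH:1]=[S+:7]/[O-:6])OC` supplies the chain of three atoms C1, S7 and O6. C1 carries one hydrogen and a dimethoxymethyl group, which is a carbon holding a hydrogen and two methoxy groups. That carbon and its two methoxy oxygens are outside the list of bonds that change. C1 is double-bonded to S7, which bears a formal positive charge. O6 is singly bonded to S7 and bears a formal negative charge. The two ends of the chain are C1 and O6. The alkyne `FC(F)(F)[C:9]#[C:4]C(F)(F)F` supplies C9 and C4, joined by a triple bond. Each of these two carbons carries a trifluoromethyl group and nothing else, so the two alkyne carbons are alike as drawn.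

C1 joins C9, and O6 joins C4. In the same step, C1-S7 drops to a single bond and C9-C4 drops to a double bond. S7-O6 is drawn as a single bond on both sides of the arrow. No atom leaves: everything in the two molecules is still present in the product.

The product `COC(OC)[C@@H:1]1[S:7][O:6][C:4](C(F)(F)F)=[C:9]1C(F)(F)F` holds a new five-membered ring, with the sequence C1, S7, O6, C4, C9. The formal charges on S7 and O6 are gone. C4 now bears O6, and C9 now bears C1, each still with its trifluoromethyl group. C1 is now a stereocentre, drawn with one configuration, and holds its hydrogen, the dimethoxymethyl group, S7 and C9.

Counted from the separated molecules; in this class two molecules meet at the saddle point; all at B3LYP-D3(BJ)/def2-SVP, geometries and harmonic frequencies too, as ideal gases at 298.15 K and 1 atm each. The Gibbs free energy of activation is the electronic barrier plus the changes in zero-point energy and thermal enthalpy, plus the entropy term, which is minus the temperature times the change in entropy. In electronic energy 2.6 kcal/mol, in free energy 17.1 kcal/mol: this reaction's correction comes to +14.5 kcal/mol. By itself the entropy term is +14.1 kcal/mol: two molecules that moved freely are one unit at the saddle point, and that motion is now vibration. Over 615 counted reactions of the class: a median of +13.8 kcal/mol, +12.6 kcal/mol to +15.3 kcal/mol for four in five; here it lies inside that range. Among these reactions a correction of +13.8 kcal/mol brought the electronic barrier to the one in free energy, within a margin of 1.5 kcal/mol, in at least four cases in five. Here: 2.6 kcal/mol plus 13.8 kcal/mol makes 16.4 kcal/mol, against 17.1 kcal/mol computed: 0.7 kcal/mol apart, inside the margin. A basis as small as def2-SVP describes oxidised sulfur poorly. With the geometries unchanged, a better level, ωB97M-V/def2-TZVP, gives this step an electronic barrier of 14.2 kcal/mol.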